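Both reactions start from the same molecule, `[CH2:2]=[N+:9]([O-:1])C1CC1`, a nitrone with a cyclopropyl group on its nitrogen N9 and a methylene end at C2. In the methyl member its partner is the alkene `C/[CH:4]=[CH:7]/C`, and in the methoxy member it is `CO/[CH:7]=[CH:4]/C`. Each alkene carries a methyl group on C4. The reaction of the methyl member, as drawn, is `C1CC1[N+:9](=[CH2:2])[O-:1].C/[CH:4]=[CH:7]/C>>C[C@@H:4]1[CH2:2][N:9](C2CC2)[O:1][C@H:7]1C`. The new bonds are C2-C4 and O1-C7, and they close a ring of five atoms: O1, N9, C2, C4 and C7. C2-N9 and C4-C7 each drop to a single bond. The members differ in the group on C7 alone: a methyl group in one, a methoxy group in the other. That group therefore sits directly on an atom that gains a bond.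

What should this swap do to the barrier? From the structures alone, the forecaster reasoned that a methoxy group would raise the filled pi orbital of the alkene and concentrate it on C4. That should strengthen the interaction with the empty orbital of the nitrone at the carbon that C2 bonds to. The forecaster argued that positive charge building at C7 would be stabilized by the oxygen lone pair. The forecaster judged that the two methyl groups of the other member would donate only weakly. The forecaster expected the methoxy member to have the lower barrier, and it guessed a size for the gap.

Energies are given in electronic energy at ωB97M-V/def2-TZVP//B3LYP-D3(BJ)/def2-SVP in the gas phase and a barrier is counted from the separated molecules, unless something else is named. On the order of the two barriers, the blind forecast that the methoxy member would have the lower barrier holds: the barrier in electronic energy above the separated molecules at ωB97M-V/def2-TZVP//B3LYP-D3(BJ)/def2-SVP in the gas phase for the methyl member, 14.3 kcal/mol, is higher than that for the methoxy member, 12.4 kcal/mol. The blind forecast of 3.0 kcal/mol for the gap by which the methoxy member would lie below the other, both barriers taken in electronic energy above the separated molecules at ωB97M-V/def2-TZVP//B3LYP-D3(BJ)/def2-SVP in the gas phase, came out 1.1 kcal/mol too large, which counts as a hit.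

How large is the effect of the swap itself? In the calculation, the barrier in electronic energy above the separated molecules at ωB97M-V/def2-TZVP//B3LYP-D3(BJ)/def2-SVP in the gas phase of the methoxy member lies 1.9 kcal/mol below that of the methyl member. For the same pair, the barrier in electronic energy above the separated molecules at B3LYP-D3(BJ)/def2-SVP in the gas phase for the methoxy member, 7.0 kcal/mol, is lower than that for the methyl member, 9.0 kcal/mol.

What happens at the atom that carries the change? The methoxy group stands on C7. The next bond to ask about is O1-C7. The optimised structures show that O1-C7 at the transition state of the methoxy member, 2.26 Å, is longer than that bond at the transition state of the methyl member, 2.17 Å. The bond orders are of Wiberg's kind, in the IAO basis, at B3LYP-D3(BJ)/def2-SVP. On progress along the path, the share of its change in bond order that O1-C7 has made at the transition state of the methoxy member, 28%, is smaller than that at the transition state of the methyl member, 35%.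

And the other carbon of the alkene? C4 carries its methyl group in both members, and its partner is C2. For the bond between them, C2-C4 at the transition state of the methoxy member, 2.06 Å, is shorter than that bond at the transition state of the methyl member, 2.10 Å. In bond order, the share of its change in bond order that C2-C4 has made at the transition state of the methyl member, 44%, and that at the transition state of the methoxy member, 45%, are about the same.

Where do these saddle points stand on the path as a whole? The transition state is early in both members.

Where does each step end? The reaction energy in electronic energy between the separate, relaxed molecules of the two sides at ωB97M-V/def2-TZVP//B3LYP-D3(BJ)/def2-SVP in the gas phase for the methoxy member, -40.4 kcal/mol, is lower than that for the methyl member, -36.3 kcal/mol.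

Does the O1-C7 distance at the transition state go along with the barrier in this pair?

In this pair the lower barrier in electronic energy above the separated molecules at ωB97M-V/def2-TZVP//B3LYP-D3(BJ)/def2-SVP in the gas phase goes with the longer O1-C7 distance at the transition state.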